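`[H]/[N:1]=[CH:5]\CC.[H]/N=[CH:9]/[NH2:8]`

Four bonds have to change hands here. C5-H9 forms and N1-H8 forms, while C9-H9 breaks and N8-H8 breaks. Written out, the step is `[H]/[N:1]=[CH:5]\CC.[H]/N=[CH:9]/[NH2:8]>>CC[CH2:5][NH2:1].N=[C:9]=[NH:8]`. The imine `[H]/N=C\CC` takes up two hydrogen atoms across its carbon-nitrogen double bond and leaves as the amine `CCCN`. Both hydrogens come from the one partner, `[H]/N=[CH:9]/[NH2:8]`: H9 sits on its carbon C9, H8 on the neighbouring amino nitrogen N8. What remains of that partner is `N=C=N`.

In the drawn structures C5-N1 drops to a single bond, and N8-C9 rises to a double bond. Counting round the reacting atoms N1, C5, H9, C9, N8 and H8 gives the shape of the saddle point: there the reacting atoms form a ring of six atoms.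

For somebody who wants to use such a transfer of two hydrogens, the plain questions are these. How high is the barrier? And how much does the answer move when the same structures are handed to another method? The saddle point and the minima on both sides were optimised once, and every further level is a single energy evaluation on those structures. On conventions, the level is B3LYP-D3(BJ)/def2-SVP in the gas phase and the energies are given in electronic energy, unless something else is named; a barrier is counted from the separated molecules.

At the geometry's own level the calculation gives a barrier of 33.2 kcal/mol in electronic energy above the separated molecules at B3LYP-D3(BJ)/def2-SVP in the gas phase. Taking the dispersion term away from the same functional, the calculation gives a barrier of 38.1 kcal/mol in electronic energy above the separated molecules at B3LYP/def2-SVP//B3LYP-D3(BJ)/def2-SVP in the gas phase. With the next functional, now in the triple-zeta basis, the result is a barrier of 43.4 kcal/mol in electronic energy above the separated molecules at M06-2X/def2-TZVP//B3LYP-D3(BJ)/def2-SVP in the gas phase. The last functional of the series gives a barrier of 45.0 kcal/mol in electronic energy above the separated molecules at ωB97M-V/def2-TZVP//B3LYP-D3(BJ)/def2-SVP in the gas phase.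

What does the balance between the two sides look like? The geometry's own level gives a reaction energy of 0.7 kcal/mol in electronic energy between the separate, relaxed molecules of the two sides at B3LYP-D3(BJ)/def2-SVP in the gas phase. The same functional stripped of its dispersion term gives a reaction energy of 0.6 kcal/mol in electronic energy between the separate, relaxed molecules of the two sides at B3LYP/def2-SVP//B3LYP-D3(BJ)/def2-SVP in the gas phase. Next comes a reaction energy of -0.2 kcal/mol in electronic energy between the separate, relaxed molecules of the two sides at M06-2X/def2-TZVP//B3LYP-D3(BJ)/def2-SVP in the gas phase. The fourth value is a reaction energy of 1.2 kcal/mol in electronic energy between the separate, relaxed molecules of the two sides at ωB97M-V/def2-TZVP//B3LYP-D3(BJ)/def2-SVP in the gas phase.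

Now the shifts in the barrier, in the same order of levels. As for the dispersion term, at B3LYP-D3(BJ)/def2-SVP, in electronic energy, the D3(BJ) dispersion term lowers the barrier, counted from the separated molecules, by 4.9 kcal/mol. Going from B3LYP-D3(BJ)/def2-SVP to M06-2X/def2-TZVP//B3LYP-D3(BJ)/def2-SVP, in electronic energy in the gas phase, raises the barrier, counted from the separated molecules, by 10.2 kcal/mol. Going from B3LYP-D3(BJ)/def2-SVP to ωB97M-V/def2-TZVP//B3LYP-D3(BJ)/def2-SVP, in electronic energy in the gas phase, raises the barrier, counted from the separated molecules, by 11.9 kcal/mol.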